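`N#CC[C:5]1=[CH:8][C:9](=O)[C@H:4]1C#N`

A cyano group and a hydrogen sit on C4, next to the carbonyl carbon C9, and a cyanomethyl group sits on C5, the other neighbour of C4. The reaction as drawn is `N#CC[C:5]1=[CH:8][C:9](=O)[C@H:4]1C#N>>N#CC/[C:5]([CH:8]=[C:9]=O)=[CH:4]\C#N`. As drawn, from left to right, this step is an electrocyclic ring opening of a cyclobutenone to a vinylketene. The reactant is a four-membered cyclic ketone. Its ring runs through C4, C5, C8 and C9, with a double bond between C5 and C8, a single hydrogen on C8, and a defined configuration drawn at C4. The product is an open chain. In it, C9 is the central carbon of a ketene, double-bonded to oxygen on one side and to C8 on the other. The single bond C9-C4 breaks, which opens the ring, and no bond forms between atoms that were unbonded in the reactant. C9-C8 rises to a double bond. C5-C4 rises to a double bond. C8-C5 drops to a single bond. C4 is no stereocentre in the product; the C5-C4 double bond is instead drawn with a defined geometry, the cyano group on C4 standing on the same side as the cyanomethyl group on C5. All energies are electronic energies in the gas phase; reaction energies are differences between the minima at the two ends of the path; one set of geometries, optimised at B3LYP-D3(BJ)/def2-SVP, serves both levels. This step's reaction energy reads -9.0 kcal/mol at B3LYP-D3(BJ)/def2-SVP and -11.1 kcal/mol at B3LYP-D3(BJ)/def2-TZVP, a shift of -2.1 kcal/mol. Among the 127 steps counted for this class, shifts run from -2.2 kcal/mol to -1.0 kcal/mol in eight cases of ten, with a median of -1.7 kcal/mol; this step, one of those counted, lies inside that span. For a further step of this class, the class's rule gives that step's reaction energy at B3LYP-D3(BJ)/def2-TZVP as the one at B3LYP-D3(BJ)/def2-SVP less 1.7 kcal/mol, usually to within 0.7 kcal/mol, that span's farthest reach from its median; the margin is on the shift between the two levels alone, not on how accurate either level is. Worked on this step, -9.0 kcal/mol less 1.7 kcal/mol makes -10.7 kcal/mol; at B3LYP-D3(BJ)/def2-TZVP the calculation gives -11.1 kcal/mol, 0.4 kcal/mol away, inside the margin.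

How often such an estimate holds was counted on some computed cases of the class; for further cases it may hold less often.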